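In `CC(=O)[N-:4][N+:5](C)=[CH2:6].C=CC[CH:3]=[CH2:7]>>C=CC[C@H:3]1[CH2:6][N:5](C)[N:4](C(C)=O)[CH2:7]1`, an acetyl group sits on N4, a methyl group sits on N5, and C6 is a methylene end, while on the other molecule C3 carries an allyl group and C7 is a methylene end. As drawn, from left to right, this step is a 1,3-dipolar cycloaddition of an azomethine imine to an alkene. The dipole `[CH2:6]=[N+:5](C)[N-:4]C(C)=O` is drawn with a negative formal charge on N4 and a positive formal charge on N5, and N5 is doubly bonded to C6. The alkene `C=CC[CH:3]=[CH2:7]` has two carbon-carbon double bonds, and the reacting one joins C3 to C7. Two bonds form: C6-C3 links the methylene end of the dipole to the allyl-bearing carbon of the alkene, and N4-C7 links the acetyl-bearing nitrogen to the methylene end of the alkene. C6-N5 drops to a single bond, and C3-C7 drops to a single bond. In the product `C=CC[C@H:3]1[CH2:6][N:5](C)[N:4](C(C)=O)[CH2:7]1`, a new five-membered ring holds two adjacent nitrogens with no formal charge on either; N4 bears the acetyl group, N5 the methyl group, and C3, drawn as a stereocentre, the allyl group. In this class two molecules meet at the saddle point; its barriers here are measured from the separated molecules, at B3LYP-D3(BJ)/def2-SVP, gas phase, on that level's own geometries and harmonic frequencies. At absolute zero the vibrations still hold energy, the zero-point energy; its change up to the saddle point corrects the electronic barrier. This step's barrier is 7.8 kcal/mol in electronic energy and 9.1 kcal/mol with zero-point energy: a correction of +1.3 kcal/mol. 101 steps of the class are counted: their median correction is +1.5 kcal/mol, and four of five run from +1.2 kcal/mol to +1.7 kcal/mol; this step's correction lies inside that range. Adding 1.5 kcal/mol to the electronic barrier of each of these steps gave the one with zero-point energy to within 0.3 kcal/mol in at least four cases in five: the margin to keep. The rule's answer for this step is 9.3 kcal/mol, the calculated barrier 9.1 kcal/mol; they part by 0.2 kcal/mol: inside the margin.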